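`CC(=O)OCC[C:2]([CH2:9]COC(C)=O)=[O+:3][O-:1]`

C2 of the reactant carries two arms of identical constitution: each is a two-carbon chain that ends in the oxygen of an acetate ester, and C9 is the methylene carbon of one arm, bonded directly to C2. The third substituent on C2 is O3, joined to it by a double bond as drawn; O3 bears a formal positive charge and is bonded to the terminal oxygen O1, which bears a formal negative charge. The reaction as drawn is `CC(=O)OCC[C:2]([CH2:9]COC(C)=O)=[O+:3][O-:1]>>CC(=O)OCC/[C:2](=[CH:9]\COC(C)=O)[O:3][OH:1]`. As drawn, from left to right, this step is a 1,4-shift of a hydrogen from the syn alkyl group of a carbonyl oxide to its end oxygen. The hydrogen in question is H9, one of the two hydrogens on C9; the other substituent on C9 is the methylene group that carries the acetate oxygen of that arm. O1 bears no hydrogen in the reactant, and O3 is its sole neighbour. The heavy atoms C9, C2, O3 and O1 make up an open chain, with H9 starting on one end of it and arriving on the other. H9-C9 breaks and H9-O1 forms. C9-C2 rises to a double bond, and C2-O3 drops to a single bond. The product has no formal charges: it is a hydroperoxide whose O3 stands on the alkene carbon C2, and C9 now bears a single hydrogen. Geometries from B3LYP-D3(BJ)/def2-SVP; on them electronic energies in the gas phase, barriers from the reactant at its lowest located minimum. Between B3LYP-D3(BJ)/def2-SVP and B3LYP-D3(BJ)/def2-TZVP this step's barrier moves by +2.0 kcal/mol: from 17.6 kcal/mol to 19.6 kcal/mol. Computed alike, 63 steps of its class show a median move of +1.4 kcal/mol; eight of ten of those steps lie between +0.6 kcal/mol and +1.8 kcal/mol: this step lies over the upper end of that span. For a next step computed alike expect the barrier at B3LYP-D3(BJ)/def2-TZVP within 0.8 kcal/mol of its barrier at B3LYP-D3(BJ)/def2-SVP plus the class's median: eight of ten or more of the steps counted came within the allowance. Before anything is added, this step's two barriers stand 2.0 kcal/mol apart; the median puts the sum at 19.0 kcal/mol, a distance of 0.6 kcal/mol: within the allowance; that allowance is the span's longer side from the median: a step can lie beyond the end nearer the median and within the allowance. The 63 steps counted include this step.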